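The forecaster had before it the drawn structures, the list of bonds that change, and the level and medium of the calculation; it had no computed number. The reactant `[CH3:5][C@H:6]1[C@H:8]2CO[C@@H:7]12` holds a three-membered ring of C6, C7 and C8. C7 and C8 also belong to an oxygen-containing ring, with the oxygen on C7. C6 carries H6 and the methyl carbon C5. In the labelled reaction `C1O[C@@H:7]2[C@H:8]1[C@@H:6]2[CH3:5]>>[CH4:5].C1O[CH:7]=[C:6]=[CH:8]1`, C5-H6 forms while C6-H6 breaks and C5-C6 breaks, which releases methane, `C`. C8-C7 breaks as well, and C6 is left as the middle carbon of two cumulated double bonds inside the five-membered ring of `C1=CCOC=1`.

The forecaster reasoned that two sigma bonds at one carbon would have to be given up for only one new bond to hydrogen. It thought that this new bond would repay about what the broken bond to hydrogen costs. The forecaster judged that opening the small ring would help only slightly, and it held that the oxygen next to C7 could add only slight support. It expected the cumulated double bonds to sit poorly in a five-membered ring, so the reaction should be strongly endothermic. On the barrier, the forecaster concluded that it should lie near the top of what thermal organic reactions show. The forecaster argued that a strongly uphill step should have a late transition state resembling the products. It pictured H6 roughly midway between C6 and C5, with C6-H6 expected to be clearly stretched. C8-C7 was expected to be substantially broken already at that point.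

The geometry of the saddle point comes before the energies. The calculation gives 1.30 Å for C5-H6 and 1.24 Å for C6-H6 and 2.17 Å for C5-C6 and 1.61 Å for C8-C7 at the transition state. For reference, the reactant minimum shows a C6-H6 distance of 1.10 Å at the reactant end of the path and a C8-C7 distance of 1.52 Å. The saddle point carries a single imaginary frequency of 827i cm-1, and of the stretching of the four forming and breaking bonds in the imaginary mode, C5-H6 makes up 63%.

How far has each bond come? A note on definitions: charges are IAO charges and bond orders are Wiberg bond orders in the IAO basis, at B3LYP-D3(BJ)/def2-SVP. By that count, C6-H6 has made 44% of its change in bond order at the transition state, and C8-C7 has made 18% of its change in bond order. Across the set, the four forming and breaking bonds have made 38% of their change in bond order on average. On the ring bond against the methyl bond, along the path C8-C7 lags behind C5-C6. As for the shape of the profile, the path has a single stage.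

The energies need a convention: the level is ωB97M-V/def2-TZVP//B3LYP-D3(BJ)/def2-SVP in the gas phase and the energies are given in electronic energy, unless something else is named; a barrier is counted from the minimum at the reactant end of the path. The calculation gives a barrier of 96.1 kcal/mol in electronic energy above the minimum at the reactant end of the path at ωB97M-V/def2-TZVP//B3LYP-D3(BJ)/def2-SVP in the gas phase. For the whole step it gives a reaction energy of 38.6 kcal/mol in electronic energy between the minima at the two ends of the path at ωB97M-V/def2-TZVP//B3LYP-D3(BJ)/def2-SVP in the gas phase.

The verdicts can now be taken item by item. On the energy, the blind forecast of 90.0 kcal/mol for the barrier in electronic energy above the minimum at the reactant end of the path at ωB97M-V/def2-TZVP//B3LYP-D3(BJ)/def2-SVP in the gas phase came out 6.1 kcal/mol too low. On the bond to hydrogen at C6, the blind forecast of 1.38 Å for C6-H6 at the transition state came out 0.14 Å too long, which counts as a hit. On the ring bond, the forecast of 1.85 Å for C8-C7 came out 0.24 Å too long. On the place of the saddle point along the path, the blind forecast that the transition state would be late does not hold: this is an early transition state.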